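`COCC[C@@:6]1([O:2]C)[N:7]=[N:8]1`

C6-N7 and C6-N8 are the two bonds to be broken in `COCC[C@@:6]1([O:2]C)[N:7]=[N:8]1>>COCC[C:6][O:2]C.[N:7]#[N:8]`, and the bond to be built up is N7-N8, drawn double on the left and triple on the right. As drawn, from left to right, this step is a loss of dinitrogen from a diazirine to a carbene.

What does the reactant look like? `COCC[C:6]1([O:2]C)[N:7]=[N:8]1` contains a three-membered ring of C6, N7 and N8. Two carbon-nitrogen single bonds, C6-N7 and C6-N8, tie the ring carbon to the two nitrogens, and a double bond joins N7 to N8. Neither nitrogen carries a substituent or a hydrogen, and the reactant is drawn with no formal charge.

What sits on the ring carbon? C6 carries no hydrogen: all four of its bonds go to heavy atoms. Two of them are the ring bonds to N7 and N8. The third goes to O2, the oxygen of a methoxy group. The fourth goes to a chain of two methylene units that ends in a second methoxy group. The oxygen of that chain carries no label, and none of its bonds stands among those that change.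

What is new on the right-hand side? Two separate molecules stand there. In `[N:7]#[N:8]`, N7 and N8 are joined by a triple bond and have no other partner. In the carbene `C[O:2][C:6]CCOC`, the ring is gone and C6 now bears two substituents, the methoxy group through O2 and the chain.

Both barriers are electronic energies in the gas phase, counted from the reactant at its lowest located minimum, on geometries from B3LYP-D3(BJ)/def2-SVP.

Between M06-2X/def2-TZVP and ωB97M-V/def2-TZVP this step's barrier moves by -2.2 kcal/mol: from 32.4 kcal/mol to 30.2 kcal/mol. Eight of ten of the 53 steps of its class computed alike show a move between -2.4 kcal/mol and -1.8 kcal/mol, with a median of -2.1 kcal/mol: this step lies inside that span. What to allow for on a next step of this class computed alike: 0.3 kcal/mol around the barrier at M06-2X/def2-TZVP with the class's median added, as in eight of ten or more of these steps. On this step itself 32.4 kcal/mol with the median added gives 30.3 kcal/mol, 0.1 kcal/mol from the 30.2 kcal/mol at ωB97M-V/def2-TZVP: within that allowance; with nothing added the two barriers lie 2.2 kcal/mol apart; this step is one of the 53 steps counted.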